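The bonds to be made and broken carry their atom labels in the reaction `[H]/N=[CH:7]/C.C[C:3](=O)[NH2:8]>>C[CH:3]=O.[H]/N=[C:7](/C)[NH2:8]`. This step is classed by the bonds that change in it: a carbon-hydrogen bond forms, a carbon-nitrogen bond forms, a carbon-hydrogen bond breaks and a carbon-nitrogen bond breaks; the other members are steps that start from two molecules, taken from a public data set and computed anew, that share this pattern. The class takes in which changing bonds share an atom and leaves out all else in a structure; in size the members go up to 9 non-hydrogen atoms. One molecule, `[H]/N=[CH:7]/C`, is ethanimine. Its carbon C7 carries a methyl group and the hydrogen H7, and a double bond joins C7 to a nitrogen that bears one hydrogen of its own. The other molecule, `C[C:3](=O)[NH2:8]`, is acetamide. Its carbon C3 carries a methyl group and a doubly bonded oxygen, and a single bond joins C3 to the nitrogen N8, which bears two hydrogens. Both molecules are neutral as drawn, and no atom in either has a formal charge. Four atoms react: two carbons, one hydrogen and one nitrogen. Two bonds break: C7-H7 in the imine and C3-N8 in the amide. Two bonds form, and both of them join an atom of one molecule to an atom of the other: C3-H7 and N8-C7. At the saddle point the reacting atoms form a ring of four atoms. New in the products are these two bonds: C3 now bears the former H7 in place of N8, which makes `CC=O`, acetaldehyde, and C7 now bears N8 in place of H7, which makes `[H]/N=C(/C)N`, acetamidine, with two nitrogens on one carbon. In this class two molecules meet at the saddle point; level, geometries and harmonic frequencies: B3LYP-D3(BJ)/def2-SVP; ideal gases, 298.15 K, 1 atm each; barriers count from the separated molecules. To reach a free energy of activation the electronic barrier is corrected for zero-point energy, for thermal enthalpy and, through minus the temperature times its change, for entropy. A correction of +12.2 kcal/mol leads from this step's barrier of 67.6 kcal/mol in electronic energy to 79.8 kcal/mol in free energy. Two molecules become one unit at the saddle point, so free motion turns into vibration: the entropy term alone comes to +14.1 kcal/mol. 60 steps counted for the class: a median correction of +11.3 kcal/mol, four in five between +8.1 kcal/mol and +12.3 kcal/mol; this step's correction lies inside that range. A margin of 3.2 kcal/mol around the electronic barrier plus 11.3 kcal/mol took in at least four in five of these steps: keep it for a further step. The rule's answer for this step is 78.9 kcal/mol, the calculated barrier 79.8 kcal/mol; they part by 0.9 kcal/mol: inside the margin.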